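Groups first. `N#C[C:1]#[N+:8][O-:4]` is a nitrile oxide: C1 carries a cyano group and is triple-bonded to N8, N8 carries the formal plus charge, and O4 on N8 carries the formal minus charge. So the three-atom chain C1, N8, O4 has a carbon end and an oxygen end, and the carbon end bears the cyano group.

The other partner, `CC(=O)/[CH:6]=[CH:5]/Cl`, is an alkene with one hydrogen on each of its two carbons. C6 carries an acetyl group, C5 carries a chlorine, and the two groups stand trans across the C5-C6 double bond. Each alkene carbon therefore has its own substituent: the carbonyl carbon of the acetyl group is bonded to C6, and the chlorine is bonded directly to C5.

The drawn product is `CC(=O)[C@H:6]1[O:4][N:8]=[C:1](C#N)[C@@H:5]1Cl`, with a five-membered ring of O4, N8, C1, C5 and C6. Reading around it: O4 is bonded to N8 and to C6, N8 is double-bonded to C1, C1 keeps the cyano group and is bonded to C5, C5 keeps the chlorine, and C6 keeps the acetyl group. Neither formal charge remains in the drawing, and C5 and C6 are both stereocentres as drawn.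

Now the connections on the two sides. The carbon end of the chain meets the chlorine-bearing carbon, so C1-C5 forms. The oxygen end meets the acetyl-bearing carbon, so O4-C6 forms. Those are the two new bonds, and no atom leaves. C1-N8 drops to a double bond and C5-C6 drops to a single bond, while N8-O4 is drawn single on both sides. C1-C5 and O4-C6 form in the same step. At the saddle point the reacting atoms form a ring of five atoms, and the carbonyl of the acetyl group is s-cis to the reacting C5-C6 double bond.

No structure was relaxed in a solvent: each number there rests on single points at the gas-phase geometries and is set against the gas phase; energies are electronic, at B3LYP-D3(BJ)/def2-SVP, the barrier counted from the complex of the two partners; 0.5 kcal/mol or less counts as about the same. In the calculation this step has a barrier of 15.8 kcal/mol in the gas phase. The conductor-like model lowers the barrier by 0.1 kcal/mol in acetonitrile and leaves it unchanged to the tenth of a kcal/mol in toluene: both count as about the same as in the gas phase. SMD raises the barrier by 0.1 kcal/mol in acetonitrile and raises it by 0.5 kcal/mol in toluene: both count as about the same as in the gas phase. Which of the two continuum models is used, the conductor-like one or SMD, moves the barrier by no more than 0.5 kcal/mol for either solvent. The charges are IAO charges. The labelled atoms are C1, N8 and O4 of the nitrile oxide and C5 and C6 of the alkene: C1-C5 and O4-C6 form between them, C1-N8 drops to a double bond and C5-C6 drops to a single bond. At the transition state the labelled atoms bear 0.18 e less charge, signs aside, than at the reactant end of the path. Take 100 steps computed alike whose labelled atoms bear over 0.10 e less charge, signs aside, at the transition state: acetonitrile in the conductor-like model lowers the barrier in 31 of them, leaves it about the same in 37 and raises it in 32; this step is among the 37 with about the same barrier; in SMD acetonitrile leaves this step's barrier about the same.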